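The question: for the step `CC[C:2]#[N+:7][O-:6].C[C:3](Cl)=[CH2:5]>>CC[C:2]1=[N:7][O:6][CH2:5][C@@:3]1(C)Cl`, how high is the barrier, how long are the forming bonds at the transition state, and where along the path does that transition state lie?

On seeing the structures, the forecaster thought that the chlorine on C3 would withdraw inductively and that the methyl group there would donate weakly. It reasoned that the double bond would therefore be neither strongly activated nor deactivated. It judged the ethyl group on C2 to be electronically innocent.

As drawn, from left to right, this step is a 1,3-dipolar cycloaddition of a nitrile oxide to an alkene.

Partner A is `CC[C:2]#[N+:7][O-:6]`, which bears C2, O6 and N7, and partner B is `[CH2:5]=[C:3](C)Cl`, which bears C3 and C5.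

Read off the drawing, C2-C3 and O6-C5 are the two bonds that form. C3-C5 drops to a single bond, and C2-N7 drops from a triple to a double bond. C2 keeps its ethyl group, C3 keeps its methyl group and its chlorine, and C5 is the methylene end. The product `CC[C:2]1=[N:7][O:6][CH2:5][C@@:3]1(C)Cl` holds a ring of five atoms, made up of C2, N7, O6, C5 and C3.

The forecaster reasoned that a barrier counted from a complex would be greater than one counted from the free partners, since the complex should sit below them. It expected the fully substituted C3 to add a little to that barrier. From these considerations the forecaster inferred one definite figure for the barrier.

For the geometry, the forecaster expected C2-C3 to be the shorter forming bond at the transition state, and it reasoned that O6-C5 would stay the longer one because the oxygen should trail. The forecaster pictured both forming bonds as still long beside their product lengths. The forecaster concluded that the transition state would be early, since it expected a strongly exothermic ring closure.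

Now to the calculation. The path runs in one stage. For the height of the step, unless something else is named, barriers are counted from the complex of the two partners and given in electronic energy, in the gas phase, at ωB97M-V/def2-TZVP//B3LYP-D3(BJ)/def2-SVP. Along that path the step faces a barrier that comes to 23.1 kcal/mol above the complex of the two partners, in electronic energy at ωB97M-V/def2-TZVP//B3LYP-D3(BJ)/def2-SVP in the gas phase. The blind forecast of 16.0 kcal/mol for the barrier in electronic energy above the complex of the two partners at ωB97M-V/def2-TZVP//B3LYP-D3(BJ)/def2-SVP in the gas phase was 7.1 kcal/mol too low. The path as a whole spans a -40.5 kcal/mol reaction energy between the minima at the two ends of the path, in electronic energy at ωB97M-V/def2-TZVP//B3LYP-D3(BJ)/def2-SVP in the gas phase. Of the two frontier pairings, the gap from the HOMO of partner A to the LUMO of partner B at B3LYP-D3(BJ)/def2-SVP, 6.8 eV, is smaller than the gap from the HOMO of partner B to the LUMO of partner A at B3LYP-D3(BJ)/def2-SVP, 7.5 eV.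

The geometry comes next. The optimised saddle point has a C2-C3 distance of 2.19 Å at the transition state. The forecast of 2.20 Å for C2-C3 was 0.01 Å too long, which counts as a hit. For the carbon-oxygen contact, the same structure has an O6-C5 distance of 2.23 Å. The forecast of 2.45 Å for O6-C5 was 0.22 Å too long. The finished ring has a C2-C3 distance of 1.51 Å at the product end of the path and an O6-C5 distance of 1.43 Å.

Bond orders are Wiberg bond orders in the IAO basis and charges are IAO charges, at B3LYP-D3(BJ)/def2-SVP. Among the bonds already present, the saddle point shows a C2-N7 bond order of 2.11 at the transition state, a C3-C5 bond order of 1.59 and an N7-O6 bond order of 1.38. Between the new contacts, the bond order of C2-C3 at the transition state, 0.31, and that of O6-C5, 0.27, are about the same. Their balance comes out as a synchronicity of 0.95 at the transition state. The charge divides into a net charge of 0.00 e on partner A at the transition state and a net charge of 0.00 e on partner B at the transition state. C2-C3 has covered 32% of the way to its product bond order at the transition state, and O6-C5 has covered 29% of the way to its product bond order. The two forming bonds have made 30% of their change in bond order on average. That leaves the place of the saddle point along the path: the blind forecast that the transition state would be early holds: the transition state is early.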